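Look first at what sits on the reacting atoms. In `C[C:6]1=[CH:7]C[CH:9]=[CH:8]1` you have a five-membered ring with two double bonds; C6 bears a methyl group, while C7, C8 and C9 each bear a hydrogen. In `C[CH:1]=[O:3]` the carbonyl carbon C1 carries a methyl group and a hydrogen, and O3 is its double-bond partner. Which bonds must change to reach `C[C:6]1=[CH:8][C@H:9]2C[C@@H:7]1[O:3][C@@H:1]2C`? C9-C1 forms and C7-O3 forms. C8-C6 rises to a double bond. C9-C8 drops to a single bond, C6-C7 drops to a single bond, and C1-O3 drops to a single bond. At the transition state the reacting atoms form a ring of six atoms, and the arrangement is exo.

What would you say about the energies with no computer at hand? The forecaster reasoned that a plain aldehyde lacks any activation and should be a poor partner for the ring. It thought that the strong carbon-oxygen double bond should make the addition demanding. The forecaster judged that the ring's locked shape would help. For the reaction energy, the forecaster argued that giving up a strong carbonyl bond for a bridged product should leave only a moderate release of energy.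

Before any energy, fix the convention: unless something else is named, an energy here is an electronic energy at ωB97M-V/def2-TZVP on geometries from B3LYP-D3(BJ)/def2-SVP in the gas phase, and a barrier is counted from the separated molecules. For this saddle point you then find a barrier in electronic energy above the separated molecules at ωB97M-V/def2-TZVP//B3LYP-D3(BJ)/def2-SVP in the gas phase that comes to 23.1 kcal/mol. On the height of that climb, the blind forecast of 26.0 kcal/mol for the barrier in electronic energy above the separated molecules at ωB97M-V/def2-TZVP//B3LYP-D3(BJ)/def2-SVP in the gas phase came out 2.9 kcal/mol too high. The blind forecast of -13.0 kcal/mol for the reaction energy in electronic energy between the separate, relaxed molecules of the two sides at ωB97M-V/def2-TZVP//B3LYP-D3(BJ)/def2-SVP in the gas phase came out 1.5 kcal/mol too low, which counts as a hit.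

Is that the only barrier you can quote? There are several, all of the same saddle point. Start with the vibrations: going from electronic energy to electronic energy with zero-point energy at B3LYP-D3(BJ)/def2-SVP in the gas phase raises the barrier, counted from the separated molecules, by 2.5 kcal/mol. The enthalpy of activation is the difference in enthalpy between the saddle point and the starting molecules, that is, the electronic energy with zero-point and thermal terms added. Here going from electronic energy to enthalpy at B3LYP-D3(BJ)/def2-SVP in the gas phase raises the barrier, counted from the separated molecules, by 1.5 kcal/mol. Next comes the free energy: going from electronic energy to free energy (harmonic, 1 atm) at B3LYP-D3(BJ)/def2-SVP in the gas phase raises the barrier, counted from the separated molecules, by 15.3 kcal/mol. With the low modes treated after Grimme, going from electronic energy to free energy (low modes after Grimme, 1 atm) at B3LYP-D3(BJ)/def2-SVP in the gas phase raises the barrier, counted from the separated molecules, by 15.4 kcal/mol.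

What do other levels give on the same geometries? Side by side, on the geometries optimised at B3LYP-D3(BJ)/def2-SVP, the saddle point's and those of the minima on both sides, the barrier in electronic energy above the separated molecules in the gas phase comes to 19.3 kcal/mol at B3LYP-D3(BJ)/def2-SVP, 18.1 kcal/mol at B3LYP-D3(BJ)/6-31G(d), 22.1 kcal/mol at ωB97X-D/def2-SVP, 25.2 kcal/mol at ωB97X-D/def2-TZVP and 23.1 kcal/mol at ωB97M-V/def2-TZVP. Against the geometry's own level, going from B3LYP-D3(BJ)/def2-SVP to ωB97X-D/def2-TZVP//B3LYP-D3(BJ)/def2-SVP, in electronic energy in the gas phase, raises the barrier, counted from the separated molecules, by 5.8 kcal/mol.

Finally, change the standard state as well, and you arrive at a barrier in free energy (low modes after Grimme, 1 M) above the separated molecules at ωB97M-V/def2-TZVP//B3LYP-D3(BJ)/def2-SVP in the gas phase that comes to 36.7 kcal/mol.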